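What becomes of each bond in `O=C1C=C(Cl)C(=O)[CH:10]=[CH:4]1.C[C:2](=[O:1])[O:5][OH:8]>>O=C1C=C(Cl)C(=O)[C@H:10]2[C@@H:4]1[O:8]2.C[C:2]([OH:1])=[O:5]`, and how high is the barrier of this step?

Three bonds have to be made, C4-O8, C10-O8 and H8-O1, and two have to be broken, O8-H8 and O8-O5. The step drawn here, read from left to right, is an epoxidation of an alkene by a peracid (the Prilezhaev reaction).

Take the ring partner, `O=C1[CH:4]=[CH:10]C(=O)C(Cl)=C1`, a chlorinated para-benzoquinone: a six-membered ring of carbons with two carbonyl groups para to one another and two ring double bonds. One of these double bonds carries a chlorine atom on one of its carbons, and it stays as drawn in the product. The other double bond, C4-C10, is the one that reacts. C4 bears one hydrogen and is joined to a ring carbonyl carbon. C10 also bears one hydrogen and is joined to the other ring carbonyl carbon, which is in turn joined to the carbon with the chlorine.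

The peracid, `C[C:2](=[O:1])[O:5][OH:8]`, is peracetic acid. C2 carries a methyl group, a double bond to O1 and a single bond to O5; O5 is bonded to O8, and O8 bears H8. O8 is the atom that leaves the peracid for the ring, and H8 ends on O1. Within the acid part, C2-O1 drops to a single bond and O5-C2 rises to a double bond. In the ring, C4-C10 drops to a single bond.

What is new in `O=C1C=C(Cl)C(=O)[C@@H:10]2[O:8][C@H:4]12` is a three-membered ring of C4, C10 and O8, with C4 and C10 each bearing O8 in place of the old double bond. The other product, `C[C:2](=[O:5])[OH:1]`, is acetic acid, with a hydroxyl group made of O1 and the former H8 and a carbonyl group made of C2 and O5.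

Geometries from B3LYP-D3(BJ)/def2-SVP; on them electronic energies in the gas phase, barriers from the separated molecules. The barrier of this step: 22.0 kcal/mol at B3LYP/def2-SVP; 17.7 kcal/mol at B3LYP-D3(BJ)/def2-SVP; the move, -4.3 kcal/mol. That move has a median of -4.4 kcal/mol in its class (176 steps computed alike) and runs from -5.4 kcal/mol to -3.5 kcal/mol in eight of ten: this step lies inside that span. What to allow for on a next step of this class computed alike: 1.0 kcal/mol around the barrier at B3LYP/def2-SVP with the class's median added, as in eight of ten or more of these steps. On this step itself 22.0 kcal/mol with the median added gives 17.6 kcal/mol, 0.1 kcal/mol from the 17.7 kcal/mol at B3LYP-D3(BJ)/def2-SVP: within that allowance; taken as it is, the barrier at B3LYP/def2-SVP misses that at B3LYP-D3(BJ)/def2-SVP by 4.3 kcal/mol; this step is one of the 176 steps counted.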